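Take the bonds first, and read them from the drawing on the board: `CC(C)[C:4]#[N+:7][CH2-:9].CN(C)[C:3]#[N:1]>>CC(C)[C:4]1=[N:7][CH2:9][N:1]=[C:3]1N(C)C`. C4-C3 forms and C9-N1 forms, and nothing on the drawing breaks outright. Partner A is `[CH2-:9][N+:7]#[C:4]C(C)C`, which bears C4, N7 and C9, and partner B is `CN(C)[C:3]#[N:1]`, which bears N1 and C3. C3-N1 is drawn as a triple bond in partner B and as a double bond in the product, and C4-N7 likewise goes from a triple bond in partner A to a double bond. The step drawn here, read from left to right, is a 1,3-dipolar cycloaddition of a nitrile ylide to a cyano group.

What sits on the reacting atoms? C4 carries an isopropyl group and C3 carries a dimethylamino group, while C9 is a plain methylene end and N1 carries no group at all. N7 stands between C4 and C9 and takes no new bond. The product is a five-membered ring.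

Now ask yourself what lies between these two drawings. Is there an intermediate on the way, or does one passage carry you from the two partners to the ring? The path has a single stage.

So go to the transition state. How long are the new bonds there? The optimised structure has C4-C3 at 2.22 Å and C9-N1 at 2.49 Å at the transition state. And where do those two distances finish? The path closes on C4-C3 measuring 1.51 Å at the product end of the path and C9-N1 measuring 1.44 Å.

For a scale of progress you need bond orders. Bond orders are Wiberg bond orders in the IAO basis and charges are IAO charges, at B3LYP-D3(BJ)/def2-SVP. Which of the two new bonds has come further? The bond order of C9-N1 at the transition state, 0.19, is smaller than that of C4-C3, 0.29. Set against the whole change along the path, C4-C3 has made 28% of its change in bond order at the transition state, and C9-N1 has made 18% of its change in bond order. What of the bonds already present? The saddle point has a C3-N1 bond order of 2.49 and a C9-N7 bond order of 1.56. Where does all this put the saddle point between the two ends? On average the two forming bonds stand at 23% of their change in bond order, and the transition state is early.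

Which partner gives electrons on the way there? In the calculation, partner A has given up 0.20 e of charge at the transition state, and partner B has taken up 0.20 e of charge at the transition state.

Only now do you turn to energies. Unless something else is named, an energy here is an electronic energy at M06-2X/def2-TZVP on geometries from B3LYP-D3(BJ)/def2-SVP in the gas phase and a barrier is counted from the complex of the two partners. How high is the climb? The calculation gives a 14.6 kcal/mol barrier at M06-2X/def2-TZVP//B3LYP-D3(BJ)/def2-SVP in the gas phase, in electronic energy, above the complex of the two partners.

What does it cost to bend each partner into its transition-state shape? The electronic distortion energy of partner A at B3LYP-D3(BJ)/def2-SVP in the gas phase, 10.5 kcal/mol, is smaller than that of partner B, 11.9 kcal/mol. Once the two bent partners meet, the computed structure has an electronic interaction energy of -17.2 kcal/mol between the two distorted partners at the transition state at B3LYP-D3(BJ)/def2-SVP in the gas phase.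

Last question: where does the step end, once the ring is closed? The computed path finishes with a -62.1 kcal/mol reaction energy at M06-2X/def2-TZVP//B3LYP-D3(BJ)/def2-SVP in the gas phase, in electronic energy, between the minima at the two ends of the path.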